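Look at what surrounds the two reacting carbons in `C[CH2:6]/[CH:1]=[CH:4]\[CH:3]=[CH:7]/[C:10](F)=[CH2:9]>>C\[CH:6]=[CH:1]/[CH:4]=[CH:3]\[CH:7]=[C:10](\F)[CH3:9]`. C6 carries a methyl group and the hydrogen H6, and it stands directly on a chain of three conjugated double bonds. C9 is the methylene end of that chain, and its neighbour C10 bears the fluorine.

As drawn, from left to right, this step is a [1,7]-sigmatropic hydrogen shift.

What has to change? H6-C9 forms and H6-C6 breaks. C6-C1, C4-C3 and C7-C10 each rise to a double bond. C1-C4, C3-C7 and C10-C9 each drop to a single bond. On the right of the arrow, C6 is an alkene carbon and C9 is a methyl carbon on C10.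

What should the structures lead one to expect? The forecaster reasoned that the cis double bonds would let the chain coil and bring C6 close to C9. It reasoned that H6 would cross in one cyclic movement. The forecaster judged that the flexible chain would reach that shape easily, and it expected the cyclic array of electrons to be of a favourable size. The forecaster expected the product to lie lower in energy because the terminal fluoroalkene would become a more substituted internal one. It thought that the fluorine would gain a methyl neighbour, and it expected the cis links kept in the triene to take back part of that gain.

How high is the saddle point? Unless something else is named, an energy here is an electronic energy at ωB97M-V/def2-TZVP on geometries from B3LYP-D3(BJ)/def2-SVP in the gas phase, and a barrier is counted from the reactant at its lowest located minimum. The calculation arrives at a barrier in electronic energy above the reactant at its lowest located minimum at ωB97M-V/def2-TZVP//B3LYP-D3(BJ)/def2-SVP in the gas phase that comes to 27.6 kcal/mol. The blind forecast of 24.0 kcal/mol for the barrier in electronic energy above the reactant at its lowest located minimum at ωB97M-V/def2-TZVP//B3LYP-D3(BJ)/def2-SVP in the gas phase lies 3.6 kcal/mol under the calculated value.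

From where else can the count start? The path has a reactant minimum of its own. For that starting point the calculation has a barrier in electronic energy above the minimum at the reactant end of the path at ωB97M-V/def2-TZVP//B3LYP-D3(BJ)/def2-SVP in the gas phase that comes to 21.6 kcal/mol.

What do other levels make of the same saddle point? The barrier in electronic energy above the reactant at its lowest located minimum in the gas phase, always with the saddle point and the minima on both sides as optimised at B3LYP-D3(BJ)/def2-SVP, comes to 21.9 kcal/mol at B3LYP-D3(BJ)/def2-SVP, 25.8 kcal/mol at M06-2X/6-31G(d), 19.9 kcal/mol at PBE0-D3(BJ)/def2-SVP, 23.4 kcal/mol at ωB97X-D/def2-SVP and 27.6 kcal/mol at ωB97M-V/def2-TZVP.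

How far does each one move from the level of the geometries? Set against B3LYP-D3(BJ)/def2-SVP, M06-2X/6-31G(d)//B3LYP-D3(BJ)/def2-SVP raises the barrier, counted from the reactant at its lowest located minimum, by 3.9 kcal/mol, both in electronic energy in the gas phase. Next, set against B3LYP-D3(BJ)/def2-SVP, PBE0-D3(BJ)/def2-SVP//B3LYP-D3(BJ)/def2-SVP lowers the barrier, counted from the reactant at its lowest located minimum, by 2.0 kcal/mol, both in electronic energy in the gas phase. Then, set against B3LYP-D3(BJ)/def2-SVP, ωB97X-D/def2-SVP//B3LYP-D3(BJ)/def2-SVP raises the barrier, counted from the reactant at its lowest located minimum, by 1.5 kcal/mol, both in electronic energy in the gas phase.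

Where does the step lead? The path ends with a reaction energy in electronic energy between the minima at the two ends of the path at ωB97M-V/def2-TZVP//B3LYP-D3(BJ)/def2-SVP in the gas phase that comes to -6.9 kcal/mol. A second figure is a reaction energy in electronic energy between the minima at the two ends of the path at B3LYP-D3(BJ)/def2-SVP in the gas phase that comes to -6.8 kcal/mol. The two sides also show a reaction energy in electronic energy between the separate, relaxed molecules of the two sides at ωB97M-V/def2-TZVP//B3LYP-D3(BJ)/def2-SVP in the gas phase that comes to -4.5 kcal/mol. The blind forecast of -4.0 kcal/mol for the reaction energy in electronic energy between the separate, relaxed molecules of the two sides at ωB97M-V/def2-TZVP//B3LYP-D3(BJ)/def2-SVP in the gas phase lies 0.5 kcal/mol over the calculated value and counts as a hit.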